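Look at what is drawn on the board. You have two nitrile oxides, `[O-:3][N+:7]#[C:4]Br` and `C=C[C:4]#[N+:7][O-:3]`, and each meets the same alkene, `[CH2:8]=[C:1](C)CC`. In both dipoles the chain runs O3, N7, C4, and C4 carries the group that varies: a bromine atom in the bromo member, a vinyl group in the vinyl member. On the alkene, C1 bears a methyl and an ethyl group, and C8 is the bare methylene end. Which bonds must form? C4-C1 and O3-C8, and these two close a ring of five atoms, `CC[C@]1(C)CON=C1Br` in the one case and `C=CC1=NOC[C@]1(C)CC` in the other. The one change sits directly on an atom that gains a bond.

What would you guess from this alone? The forecaster reasoned that the two alkyl groups would make the alkene mildly nucleophilic. It reasoned that anything making the dipole a better acceptor or easier to bend should lower the barrier. The forecaster expected bromine to pull electron density from C4 by induction and to leave the dipole's pi system alone. It thought that the vinyl group would conjugate with the dipole and spread its frontier orbital over the extra carbons. It expected that conjugation to demand extra distortion energy when the dipole bends. The forecaster concluded that the bromo dipole would have the lower barrier, and it also guessed how wide the gap would be.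

One convention first: energies are given in electronic energy at ωB97M-V/def2-TZVP//B3LYP-D3(BJ)/def2-SVP in the gas phase, unless something else is named, and a barrier is counted from the separated molecules. Which member comes where? The blind forecast that the bromo member would have the lower barrier holds: the barrier in electronic energy above the separated molecules at ωB97M-V/def2-TZVP//B3LYP-D3(BJ)/def2-SVP in the gas phase for the bromo member, 13.0 kcal/mol, is lower than that for the vinyl member, 18.5 kcal/mol. On the width of the gap, the blind forecast of 2.0 kcal/mol for the gap by which the bromo member would lie below the other, both barriers taken in electronic energy above the separated molecules at ωB97M-V/def2-TZVP//B3LYP-D3(BJ)/def2-SVP in the gas phase, came out 3.5 kcal/mol too small. Keep this difference in mind: the barrier in electronic energy above the separated molecules at ωB97M-V/def2-TZVP//B3LYP-D3(BJ)/def2-SVP in the gas phase of the vinyl member lies 5.5 kcal/mol above that of the bromo member.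

Now you look at each transition state. The group sits on C4. The bond to ask about next is C4-C1. How long is it in each member? C4-C1 at the transition state of the vinyl member, 2.22 Å, is shorter than that bond at the transition state of the bromo member, 2.30 Å. Then comes the bond at the other end of the dipole, O3-C8, which joins the oxygen to the methylene end. How long is that one? O3-C8 at the transition state of the bromo member, 2.36 Å, is longer than that bond at the transition state of the vinyl member, 2.29 Å.

One definition before you go on: by bond order is meant the Wiberg bond order in the IAO basis, at B3LYP-D3(BJ)/def2-SVP. With that in hand, look at the two forming bonds as a pair: the two members are about the same in the mean share of their change in bond order that the two forming bonds have made and the synchronicity, all at the transition state. Where on the path do these saddle points stand? The transition state is early in both members. And where does the step end, once the ring has closed? The reaction energy in electronic energy between the separate, relaxed molecules of the two sides at ωB97M-V/def2-TZVP//B3LYP-D3(BJ)/def2-SVP in the gas phase for the bromo member, -57.4 kcal/mol, is lower than that for the vinyl member, -47.4 kcal/mol. A second pair of barriers stands beside the first: the barrier in electronic energy above the separated molecules at B3LYP-D3(BJ)/def2-SVP in the gas phase for the bromo member, 7.7 kcal/mol, is lower than that for the vinyl member, 13.5 kcal/mol.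

Does the O3-C8 distance at the transition state go along with the barrier in this pair?

In this pair the lower barrier in electronic energy above the separated molecules at ωB97M-V/def2-TZVP//B3LYP-D3(BJ)/def2-SVP in the gas phase goes with the longer O3-C8 distance at the transition state.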